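How far apart do the two carbons of the new bond stand at the transition state, and what is the barrier? The step as drawn is `c1c(c(c(OC)cc1/C=C/C(N(Cc1ccccc1C)C(=O)[C:2](C)=[CH2:7])=O)OC)OC.C[CH:4]C>>COc1c(OC)c(OC)cc(c1)/C=C/C(N(Cc1ccccc1C)C([C:2](C)[CH2:7][CH:4](C)C)=O)=O`. What happens here is an attack of a carbon radical on the methylene end of an alkene that bears a carbonyl group. In the substrate, C2 and C7 are the carbons of the reacting alkene: C7 is the methylene carbon, with two hydrogens, and C2 bears a methyl group and a carbonyl group. That carbonyl group sits on a nitrogen, which also holds a benzyl group with a methyl group on its ring and a second carbonyl group. The second carbonyl group carries another alkene and an aryl ring with three methoxy groups, and these atoms are drawn alike on both sides. In the isopropyl radical, the radical centre C4 bears two methyl groups and one hydrogen. One bond forms, C7-C4, and C7-C2 turns into a single bond. In the product the radical centre is C2, which keeps its methyl group and its carbonyl group. How long is C7-C4 in the transition structure, and how much has C7-C2 changed there? The optimised transition state has C7-C4 of length 2.36 Å at the saddle and C7-C2 at 1.35 Å in the transition state. Set beside these, the drawn double bond and the drawn single bond show C7-C2 measuring 1.33 Å at the reactant end of the path and C7-C2 at 1.49 Å in the path's last minimum. The new bond measures C7-C4 at 1.55 Å at the product end of the path. What, then, does the step cost in energy, and where does it finish? For the energies, values are gas-phase electronic energy, measured from the complex of the two partners. The origin of both energies and geometries is OrbMol v2 (a neural network potential). The computation shows a 3.3 kcal/mol barrier for this addition. The step as a whole comes out with a -30.9 kcal/mol reaction energy between the minima at either end. One arrangement and conformer of the partners was followed, and a lower one may exist. The potential was built to copy ωB97M-V/def2-TZVPD.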